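`c1csc([C:9]#[N+:7][O-:1])c1.C[C:5]#[C:2]C=O`

Five atoms make up the ring in which the bonds change: C9, N7 and O1 from one molecule, C5 and C2 from the other. The reaction as drawn is `c1csc([C:9]#[N+:7][O-:1])c1.C[C:5]#[C:2]C=O>>C[c:5]1[c:9](-c2cccs2)[n:7][o:1][c:2]1C=O`.

On the left, `c1csc([C:9]#[N+:7][O-:1])c1` carries a thiophene ring on C9. C9 is joined to N7 by a triple bond and N7 is joined to O1, with a positive formal charge on N7 and a negative one on O1. The partner `C[C:5]#[C:2]C=O` has a triple bond between C5 and C2, a methyl group on C5 and an aldehyde group on C2. On the right, `C[c:5]1[c:9](-c2cccs2)[n:7][o:1][c:2]1C=O` has all five atoms in one ring, and the methyl group, the thiophene ring and the aldehyde group stay on C5, C9 and C2.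

As drawn, from left to right, this step is a 1,3-dipolar cycloaddition of a nitrile oxide to an alkyne.

Reading the two sides against each other, C9-C5 and O1-C2 are the two new bonds. Neither stands on the left, and both stand in the ring on the right. The drawing leaves open where on the path the transition state comes, how high the climb is and in what order the two new bonds arrive.

Where on the path does the transition state lie? The transition state comes at 25% of the stretch of the path in which the bonds change. Unless the sentence names something else, read every energy as electronic energy at B3LYP-D3(BJ)/def2-SVP in the gas phase and every barrier as measured from the complex of the two partners. The bond orders are of Wiberg's kind, in the IAO basis and the charges are IAO charges. The pairs to look at are C9 with C5 and O1 with C2: at 25% of the stretch of the path in which the bonds change, the electronic energy at B3LYP-D3(BJ)/def2-SVP in the gas phase is 16.2 kcal/mol above the complex of the two partners, with C9-C5 at 2.17 Å (bond order 0.29), O1-C2 at 2.34 Å (0.18).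

How high is the climb to the transition state? The calculation gives a barrier of 16.2 kcal/mol at B3LYP-D3(BJ)/def2-SVP in the gas phase, in electronic energy, above the complex of the two partners. Beside it stands a barrier of 18.4 kcal/mol at ωB97M-V/def2-TZVP//B3LYP-D3(BJ)/def2-SVP in the gas phase, in electronic energy, above the complex of the two partners.

Is this transition state early or late? Early or late is judged here by the bond orders: on average the two forming bonds have come 20% of their way at the transition state (early under 40%, late over 60%), which makes it early; the place on the way, in per cent of the stretch, is a second measure.

Do C9-C5 and O1-C2 change together, or one after the other? Along the path O1-C2 lags behind C9-C5. In the calculation, C9-C5 has made half of its change by 44% of the stretch of the path in which the bonds change, and O1-C2 has made half of its change by 60% of that stretch. The path has a single stage.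

Look again at C9-C5 and O1-C2: at 98% of the stretch of the path in which the bonds change, the electronic energy at B3LYP-D3(BJ)/def2-SVP in the gas phase is 47.5 kcal/mol below the complex of the two partners, with C9-C5 at 1.47 Å (bond order 1.14), O1-C2 at 1.49 Å (1.01).

The path goes on beyond the point at 98% of that stretch: the energy there is still 27.3 kcal/mol above the minimum at the product end of the path. For the step the calculation finds a -74.8 kcal/mol reaction energy at B3LYP-D3(BJ)/def2-SVP in the gas phase, in electronic energy, between the minima at the two ends of the path.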